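Student: My barrier for this rearrangement was found at one level only; what do the other levels give for the same saddle point?

Tutor: Start with the ring of atoms in which the bonds change. In `CC(=O)O/[CH:2]=[CH:1]/[O:4][CH2:6]/[CH:9]=[CH:3]/C` the chain runs C2, C1, O4, C6, C9, C3, and at the saddle point these reacting atoms form a ring of six atoms in the boat shape. Read the changes off the drawn structures. C2-C3 forms, and it joins the two ends of the chain. O4-C6 breaks, and it opens the chain in the middle. C1-O4 rises to a double bond, which gives the aldehyde group of the product. C6-C9 rises to a double bond as well, which gives the vinyl end. C2-C1 drops to a single bond, and C9-C3 drops to a single bond. The acetate group stays on C2 and the methyl group stays on C3 throughout. The product is `[CH2:6]=[CH:9][C@H:3](C)[C@@H:2]([CH:1]=[O:4])OC(C)=O`, with two new stereocentres at C2 and C3.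

The saddle point and the minima on both sides were optimised at B3LYP-D3(BJ)/def2-SVP in the gas phase. Every other level is a single point on those structures. Two things are open. How high is the barrier at each level? And by how much does each level differ from the geometry's own?

One convention before any energy: what follows is electronic energy at B3LYP-D3(BJ)/def2-SVP in the gas phase wherever nothing else is named, with each barrier counted from the reactant at its lowest located minimum. The geometry's own level yields a barrier of 26.7 kcal/mol in electronic energy above the reactant at its lowest located minimum at B3LYP-D3(BJ)/def2-SVP in the gas phase. I keep the same functional and go through the other basis sets. The next calculation has a barrier of 25.6 kcal/mol in electronic energy above the reactant at its lowest located minimum at B3LYP-D3(BJ)/6-31G(d)//B3LYP-D3(BJ)/def2-SVP in the gas phase. With the triple-zeta set the result is a barrier of 25.1 kcal/mol in electronic energy above the reactant at its lowest located minimum at B3LYP-D3(BJ)/def2-TZVP//B3LYP-D3(BJ)/def2-SVP in the gas phase. Now come the two remaining levels. One of them returns a barrier of 35.0 kcal/mol in electronic energy above the reactant at its lowest located minimum at M06-2X/6-31G(d)//B3LYP-D3(BJ)/def2-SVP in the gas phase. From the other comes a barrier of 33.1 kcal/mol in electronic energy above the reactant at its lowest located minimum at ωB97X-D/def2-TZVP//B3LYP-D3(BJ)/def2-SVP in the gas phase.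

The reaction energies deserve a paragraph of their own. At the geometry's own level the step has a reaction energy of -16.4 kcal/mol in electronic energy between the separate, relaxed molecules of the two sides at B3LYP-D3(BJ)/def2-SVP in the gas phase. In the same order of levels there is a reaction energy of -17.0 kcal/mol in electronic energy between the separate, relaxed molecules of the two sides at B3LYP-D3(BJ)/6-31G(d)//B3LYP-D3(BJ)/def2-SVP in the gas phase, then a reaction energy of -16.2 kcal/mol in electronic energy between the separate, relaxed molecules of the two sides at B3LYP-D3(BJ)/def2-TZVP//B3LYP-D3(BJ)/def2-SVP in the gas phase. The remaining two levels have a reaction energy of -16.7 kcal/mol in electronic energy between the separate, relaxed molecules of the two sides at M06-2X/6-31G(d)//B3LYP-D3(BJ)/def2-SVP in the gas phase and a reaction energy of -18.0 kcal/mol in electronic energy between the separate, relaxed molecules of the two sides at ωB97X-D/def2-TZVP//B3LYP-D3(BJ)/def2-SVP in the gas phase.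

Now to your second question, the shifts of the barrier, again level by level. Set against B3LYP-D3(BJ)/def2-SVP, B3LYP-D3(BJ)/6-31G(d)//B3LYP-D3(BJ)/def2-SVP lowers the barrier, counted from the reactant at its lowest located minimum, by 1.1 kcal/mol, both in electronic energy in the gas phase. Set against B3LYP-D3(BJ)/def2-SVP, B3LYP-D3(BJ)/def2-TZVP//B3LYP-D3(BJ)/def2-SVP lowers the barrier, counted from the reactant at its lowest located minimum, by 1.6 kcal/mol, both in electronic energy in the gas phase. Set against B3LYP-D3(BJ)/def2-SVP, M06-2X/6-31G(d)//B3LYP-D3(BJ)/def2-SVP raises the barrier, counted from the reactant at its lowest located minimum, by 8.4 kcal/mol, both in electronic energy in the gas phase. Set against B3LYP-D3(BJ)/def2-SVP, ωB97X-D/def2-TZVP//B3LYP-D3(BJ)/def2-SVP raises the barrier, counted from the reactant at its lowest located minimum, by 6.4 kcal/mol, both in electronic energy in the gas phase.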